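Bonds to sort out, read off `O[CH:2]=[O:7].C[C:8](O)([OH:9])[CH2:1]N>>C[C:8](O)=[O:9].N[CH2:1][CH:2](O)[OH:7]`: C2-C1 and O7-H9 have to form, C1-C8 and H9-O9 have to break. The steps of one class all share one pattern of changing bonds between the same elements; in this step a carbon-carbon bond forms, a hydrogen-oxygen bond forms, a carbon-carbon bond breaks, a hydrogen-oxygen bond breaks, a carbon-oxygen single bond becomes a double bond and a carbon-oxygen double bond becomes a single bond; the members are steps that start from two molecules, taken from a public data set and computed anew. The class takes in which changing bonds share an atom and leaves out all else in a structure; in size the members go up to 10 non-hydrogen atoms. One molecule is formic acid, where C2 carries its own hydrogen, a hydroxyl group and O7 as the carbonyl oxygen. The other is an amino diol: C8 carries a methyl group, a hydroxyl group, O9 with its hydrogen H9, and the methylene carbon C1, and C1 bears the amino group. C1 is handed over from C8 to C2 as a whole, with its amino group, and H9 goes from O9 to O7 between the same two molecules. C8-O9 rises to a double bond, and C2-O7 drops to a single bond. At the saddle point the reacting atoms form a ring of six atoms: C1, C2, O7, H9, O9 and C8. On the product side, C8 is now the carboxyl carbon of acetic acid, with O9 as its carbonyl oxygen. C2 now bears C1, its own hydrogen and two hydroxyl groups, one of them O7 with the former H9, in a new amino diol. The geometries come from B3LYP-D3(BJ)/def2-SVP; the barriers, electronic energies in the gas phase, count from the separated molecules. Between B3LYP/def2-SVP and B3LYP-D3(BJ)/def2-SVP this step's barrier moves by -6.9 kcal/mol: from 69.5 kcal/mol to 62.6 kcal/mol. Eight of ten of the 119 steps of its class computed alike show a move between -8.1 kcal/mol and -5.0 kcal/mol, with a median of -6.4 kcal/mol: this step lies inside that span. Take the barrier at B3LYP/def2-SVP of a next step computed alike and add the median of its class; the barrier at B3LYP-D3(BJ)/def2-SVP should lie within 1.7 kcal/mol of that: eight of ten or more of the counted steps lay inside. Two distances for this step: 6.9 kcal/mol between its barriers at B3LYP/def2-SVP and at B3LYP-D3(BJ)/def2-SVP as they stand, 0.5 kcal/mol once the median is added (63.1 kcal/mol): the latter is within the allowance. This step belongs to the 119 steps counted.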